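`c1csc([C:3]#[N+:6][O-:4])c1.COC(=O)[C:2](F)=[CH2:8]`

The bonds of this step change in a ring of five atoms, C2, C3, N6, O4 and C8, and the reaction as drawn is `c1csc([C:3]#[N+:6][O-:4])c1.COC(=O)[C:2](F)=[CH2:8]>>COC(=O)[C@:2]1(F)[C:3](c2cccs2)=[N:6][O:4][CH2:8]1`. As drawn, from left to right, this step is a 1,3-dipolar cycloaddition of a nitrile oxide to an alkene. Partner A is `[O-:4][N+:6]#[C:3]c1cccs1`, which bears C3, O4 and N6, and partner B is `[CH2:8]=[C:2](F)C(=O)OC`, which bears C2 and C8.

What does the drawing settle, and what does it leave open? It settles the connections. Two bonds form, C3-C2 and O4-C8, and these two close the ring. C2-C8 drops to a single bond. C3-N6, drawn triple on the left, is drawn double on the right. Next, the groups on the reacting atoms: C3 bears the thiophene ring, C2 bears a fluorine atom and the ester group, and C8 is a methylene end. The drawing leaves open the questions a sceptic has to press. Do the bonds change in one stage or in several? Has one of the two new bonds come further than the other at the transition state? And where does that transition state lie between the two ends of the path?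

Take the stages first: along the path the bonds change in one stage. Now the geometry of the saddle point, which has 2.21 Å for C3-C2 and 2.12 Å for O4-C8 at the transition state. A distance needs a reference, and the product end of the path has a C3-C2 distance of 1.52 Å at the product end of the path and an O4-C8 distance of 1.44 Å. A distance is one measure of progress, and bond order is another. Here, by bond order is meant the Wiberg bond order in the IAO basis, by charge the IAO charge, at B3LYP-D3(BJ)/def2-SVP. The bond order of C3-C2 at the transition state, 0.28, and that of O4-C8, 0.31, are about the same. How far does each new bond stand on its own way? C3-C2 has covered 29% of the way to its product bond order at the transition state, and O4-C8 has covered 33% of the way to its product bond order. O4-C8 and C3-C2 are about equally far along at the transition state.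

What remains of the bonds that lose order? The same saddle point carries a bond order of 2.03 for C3-N6 at the transition state, a bond order of 1.51 for C2-C8 and a bond order of 1.38 for O4-N6. Where, then, does the structure lie on the path? The two forming bonds have made 31% of their change in bond order on average, and this is an early transition state.

Only now comes the question of height. Unless something else is named, barriers are counted from the separated molecules and given in electronic energy, in the gas phase, at M06-2X/def2-TZVP//B3LYP-D3(BJ)/def2-SVP. For this step the calculation gives a 15.8 kcal/mol barrier at M06-2X/def2-TZVP//B3LYP-D3(BJ)/def2-SVP in the gas phase, in electronic energy, above the separated molecules.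

What does it cost to bend each partner into its shape at the saddle point? The electronic distortion energy of partner A at B3LYP-D3(BJ)/def2-SVP in the gas phase, 21.4 kcal/mol, is larger than that of partner B, 6.4 kcal/mol. And what do the two bent partners gain from each other? The calculation finds an electronic interaction energy of -20.2 kcal/mol between the two distorted partners at the transition state at B3LYP-D3(BJ)/def2-SVP in the gas phase.

Between which frontier orbitals does the smaller gap lie? The gap from the HOMO of partner A to the LUMO of partner B at B3LYP-D3(BJ)/def2-SVP, 4.8 eV, is smaller than the gap from the HOMO of partner B to the LUMO of partner A at B3LYP-D3(BJ)/def2-SVP, 5.9 eV.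

One question is left: where does the step end? The computed answer is a -43.0 kcal/mol reaction energy at M06-2X/def2-TZVP//B3LYP-D3(BJ)/def2-SVP in the gas phase, in electronic energy, between the separate, relaxed molecules of the two sides.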